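`C[C:7]#[C:1]C.CC(C)[S:5][OH:4]>>CC(C)[S@@:5](/[C:1](C)=[CH:7]/C)=[O:4]`

`C[C:7]#[C:1]C.Fc1c(F)c(F)c([S:5][OH:4])c(F)c1F>>C/[CH:7]=[C:1](\C)[S@:5](c1c(F)c(F)c(F)c(F)c1F)=[O:4]`

As drawn, from left to right, either reaction is a syn addition of a sulfenic acid to an alkyne over five centres, giving the vinyl sulfoxide.

Same in both reactions: the alkyne `C[C:7]#[C:1]C`. It is a chain of four carbons with the triple bond in the middle, between C1 and C7, and each of these two carbons carries a methyl group. The reacting end of the other molecule is the same as well. Each partner is a sulfenic acid, in which S5 carries O4 and O4 carries H4.

Bond changes, for both at once. Two bonds form: C7-H4 and C1-S5. One bond breaks: O4-H4. C7-C1 is a triple bond in the alkyne and is drawn as a double bond in the product. O4 stays on S5, drawn with a single bond in the acid and a double bond in the product.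

The one thing changed is the group on S5, an atom that gains a bond. The isopropyl member has an isopropyl group there, joined through its central carbon, which carries two methyl groups and one hydrogen. The pentafluorophenyl member has a pentafluorophenyl group there. That group is a benzene ring of six carbons: one carries the sulfur, and each of the other five carries a fluorine. In neither member does a bond inside the group form or break.

Products: in each, S5 carries its group, O4 and C1. C1 keeps its methyl group, and C7 carries its methyl group and the former H4.

The kind of energy and the medium stay the same throughout: electronic energy, in the gas phase; at 1.0 kcal/mol or less a gap counts as too close to call; the energies at both levels rest on the geometries optimised at B3LYP-D3(BJ)/def2-SVP; the two barriers have the same kind of zero: the separated molecules.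

At B3LYP/def2-SVP one finds a barrier of 18.8 kcal/mol for the isopropyl member and of 20.6 kcal/mol for the pentafluorophenyl member; the isopropyl member's is the lower by 1.8 kcal/mol.

The barriers at B3LYP-D3(BJ)/def2-SVP are 11.5 kcal/mol for the isopropyl member and 12.9 kcal/mol for the pentafluorophenyl member: the two lie 1.4 kcal/mol apart, and the isopropyl member has the lower barrier.

The isopropyl member's barrier moves by -7.3 kcal/mol from B3LYP/def2-SVP to B3LYP-D3(BJ)/def2-SVP, the pentafluorophenyl member's by -7.7 kcal/mol; the pentafluorophenyl member's barrier less the isopropyl member's makes a gap of +1.8 kcal/mol before the change and of +1.4 kcal/mol after, a move of 0.4 kcal/mol.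

Taking the counted pairs of the class together, 274 pairs of 197 reactions, the median size of a barrier's move is 6.4 kcal/mol, that of a gap's move 0.5 kcal/mol; 1.0 kcal/mol or less is the move of eight gaps in ten; 125 of the pairs have a gap that is called at B3LYP/def2-SVP: at B3LYP-D3(BJ)/def2-SVP the order is kept in 93 of these, turned round in 1 and too close to call in 31; this pair is one of those counted.

Where a further pair of the class comes in, the gap at B3LYP/def2-SVP stands for the gap at B3LYP-D3(BJ)/def2-SVP, give or take 1.0 kcal/mol in eight cases of ten; against a gap's 0.5 kcal/mol, a barrier's own median move is 6.4 kcal/mol: twice as much or more; how true either level is lies outside these numbers.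

Worked on this pair: a move of 0.4 kcal/mol, within the allowance of 1.0 kcal/mol; the pair's order holds: the isopropyl member has the lower barrier at B3LYP/def2-SVP and at B3LYP-D3(BJ)/def2-SVP.

How often such an estimate holds was counted on some computed cases of the class; for further cases it may hold less often.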